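How high is the barrier of this step, when I keep seeing several different numbers for one and the same saddle point?

Let us begin with the structures, and then take the numbers patiently, one at a time. Here is the reaction as drawn: `CC[N+:2](=[CH2:8])[O-:3].C[C:9]#[C:4]c1ccco1>>CC[N:2]1[CH2:8][C:9](C)=[C:4](c2ccco2)[O:3]1`. On the left, N2 carries an ethyl group, the oxygen O3 and a bare methylene carbon, C8. In the other molecule, the triple bond joins C9, which bears a methyl group, to C4, which bears a furan ring. Both ends of the triple bond are therefore substituted. On the right, the bonds C8-C9 and O3-C4 have formed, and a five-membered ring stands there with N2 in it.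

As drawn, from left to right, this step is a 1,3-dipolar cycloaddition of a nitrone to an alkyne.

From the structures alone, a forecaster reasoned that substituents on both ends of the triple bond would add to the barrier. It also expected the conjugation between the furan ring and the triple bond to be lost at the saddle point, and that loss should add a little more. The forecaster expected a downhill reaction, with two pi bonds turning into two sigma bonds and a ring closing. It reasoned that the double bond conjugated to the furan ring would partly make up for the conjugation lost from the alkyne.

One convention first: unless something else is named, an energy here is an electronic energy at ωB97M-V/def2-TZVP on geometries from B3LYP-D3(BJ)/def2-SVP in the gas phase and a barrier is counted from the separated molecules. On that convention, the step has a barrier that comes to 15.8 kcal/mol in electronic energy above the separated molecules at ωB97M-V/def2-TZVP//B3LYP-D3(BJ)/def2-SVP in the gas phase. The blind forecast of 20.0 kcal/mol for the barrier in electronic energy above the separated molecules at ωB97M-V/def2-TZVP//B3LYP-D3(BJ)/def2-SVP in the gas phase turned out 4.2 kcal/mol too high.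

Now we change the kind of energy, one move at a time. Adding the zero-point energy, the step shows a barrier that comes to 16.9 kcal/mol in electronic energy with zero-point energy above the separated molecules at ωB97M-V/def2-TZVP//B3LYP-D3(BJ)/def2-SVP in the gas phase. The enthalpy of activation is the difference in enthalpy between the saddle point and the separated molecules. For that kind of energy, the calculation has a barrier that comes to 16.4 kcal/mol in enthalpy above the separated molecules at ωB97M-V/def2-TZVP//B3LYP-D3(BJ)/def2-SVP in the gas phase. Next comes a barrier that comes to 29.8 kcal/mol in free energy (harmonic, 1 atm) above the separated molecules at ωB97M-V/def2-TZVP//B3LYP-D3(BJ)/def2-SVP in the gas phase. Treating the low modes after Grimme gives a barrier that comes to 30.4 kcal/mol in free energy (low modes after Grimme, 1 atm) above the separated molecules at ωB97M-V/def2-TZVP//B3LYP-D3(BJ)/def2-SVP in the gas phase. With the standard state changed, the harmonic treatment yields a barrier that comes to 27.9 kcal/mol in free energy (harmonic, 1 M) above the separated molecules at ωB97M-V/def2-TZVP//B3LYP-D3(BJ)/def2-SVP in the gas phase. The Grimme treatment, on that same standard state, yields a barrier that comes to 28.5 kcal/mol in free energy (low modes after Grimme, 1 M) above the separated molecules at ωB97M-V/def2-TZVP//B3LYP-D3(BJ)/def2-SVP in the gas phase.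

Now keep the geometries and change the method instead. The barrier in electronic energy above the separated molecules in the gas phase, always with the saddle point and the minima on both sides as optimised at B3LYP-D3(BJ)/def2-SVP, comes to 9.6 kcal/mol at B3LYP-D3(BJ)/def2-SVP, 17.0 kcal/mol at B3LYP/6-31G(d), 8.6 kcal/mol at PBE0-D3(BJ)/def2-SVP, 12.7 kcal/mol at ωB97X-D/def2-SVP and 15.8 kcal/mol at ωB97M-V/def2-TZVP. Three comparisons with the method of the geometries come next. In the first, set against B3LYP-D3(BJ)/def2-SVP, B3LYP/6-31G(d)//B3LYP-D3(BJ)/def2-SVP raises the barrier, counted from the separated molecules, by 7.4 kcal/mol; both barriers are in electronic energy in the gas phase. In the second, set against B3LYP-D3(BJ)/def2-SVP, ωB97X-D/def2-SVP//B3LYP-D3(BJ)/def2-SVP raises the barrier, counted from the separated molecules, by 3.1 kcal/mol; both barriers are in electronic energy in the gas phase. In the third, set against B3LYP-D3(BJ)/def2-SVP, PBE0-D3(BJ)/def2-SVP//B3LYP-D3(BJ)/def2-SVP moves the barrier, counted from the separated molecules, by 1.0 kcal/mol: the two values count as about the same; both barriers are in electronic energy in the gas phase.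

Finally, let us see where the step leads. The path has a reaction energy that comes to -43.7 kcal/mol in electronic energy between the minima at the two ends of the path at ωB97M-V/def2-TZVP//B3LYP-D3(BJ)/def2-SVP in the gas phase. The same path shows a reaction energy that comes to -40.4 kcal/mol in electronic energy between the minima at the two ends of the path at B3LYP-D3(BJ)/def2-SVP in the gas phase. The two sides have a reaction energy that comes to -49.6 kcal/mol in electronic energy between the separate, relaxed molecules of the two sides at ωB97M-V/def2-TZVP//B3LYP-D3(BJ)/def2-SVP in the gas phase. The blind forecast of -37.0 kcal/mol for the reaction energy in electronic energy between the separate, relaxed molecules of the two sides at ωB97M-V/def2-TZVP//B3LYP-D3(BJ)/def2-SVP in the gas phase turned out 12.6 kcal/mol too high.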